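Phenyl member: `[F:8][C:4][F:1].CC(C)(c1ccccc1)[C:5]#[CH:3]>>CC(C)(c1ccccc1)[C:5]1=[CH:3][C:4]1([F:8])[F:1]`

Formyl member: `[F:8][C:4][F:1].CC(C)(C=O)[C:5]#[CH:3]>>CC(C)(C=O)[C:5]1=[CH:3][C:4]1([F:8])[F:1]`

The pair shown is made of two reactions of a single class: each time, from left to right as drawn, an addition of a singlet carbene to an alkyne (a cyclopropene forms).

One swap between the two: where the phenyl member carries a phenyl group, the formyl member carries a formyl group, and that is the whole change between the structures. Note to self, read each reaction left to right. The left-hand side of each holds two molecules: the carbene, whose carbon C4 bears F1 and F8 and nothing else, and a terminal alkyne, with C3 as the end carbon carrying hydrogen and C5 as the inner alkyne carbon. The right-hand side holds one molecule, a cyclopropene with a three-membered ring. Bookkeeping for both members at once: C4-C3 and C4-C5 are new bonds, and C3-C5, triple on the left, is a double bond on the right. No bond drawn on the left is gone. Now the position of the swapped group. It touches none of C3, C4 or C5. C5 is bonded to a quaternary carbon that also holds two methyl groups, and the phenyl or formyl group is attached to that quaternary carbon. One carbon stands between the group and C5, on the left-hand side and on the right-hand side alike.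

The same structures, those optimised at B3LYP-D3(BJ)/def2-SVP, are used at both levels; lower means more negative or less positive, and a lower member is named only where the two differ by more than 1.0 kcal/mol; only the level changes; the reaction energies stay electronic and in the gas phase; both reaction energies are defined alike: the difference between the separate, relaxed molecules of the two sides, with the left-hand side subtracted.

For the reaction energy at B3LYP-D3(BJ)/def2-SVP the calculation returns -58.6 kcal/mol for the phenyl member and -56.9 kcal/mol for the formyl member: the phenyl member is lower in reaction energy by 1.7 kcal/mol.

The reaction energies at B3LYP-D3(BJ)/def2-TZVP are -50.0 kcal/mol (the phenyl member) and -49.3 kcal/mol (the formyl member); neither is named as the lower, since 0.7 kcal/mol is too close to call.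

Run the formyl member's reaction forwards and the phenyl member's backwards, on paper: the energy of that exchange is the formyl member's reaction energy less the phenyl member's.

As the level changes, the phenyl member's reaction energy shifts by +8.6 kcal/mol, the formyl member's by +7.6 kcal/mol; with its sign, the difference is +1.7 kcal/mol before and +0.7 kcal/mol after the change, 1.0 kcal/mol apart.

Within the class (249 counted pairs from 147 reactions), signs aside, the median is 8.6 kcal/mol for a reaction energy's shift and 0.4 kcal/mol for a difference's change, and 1.0 kcal/mol bounds the change in eight pairs out of ten; 101 pairs can be ranked at B3LYP-D3(BJ)/def2-SVP, and at B3LYP-D3(BJ)/def2-TZVP the ranking is unchanged in 60, reversed in none and lost, as too close, in 41; the pairs counted for the class include this pair.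

If a further pair from the class is to be judged, the difference at B3LYP-D3(BJ)/def2-TZVP can be put equal to the one at B3LYP-D3(BJ)/def2-SVP, a rule that is off by 1.0 kcal/mol or less eight times out of ten; of the 101 ranked pairs the ranking survives in 60; one reaction energy alone shifts by 8.6 kcal/mol in the median, at least double the 0.4 kcal/mol of a difference; the 1.0 kcal/mol reflects how the differences scatter, not how accurate either level is.

In this pair the difference changes by 1.0 kcal/mol, within the rule's 1.0 kcal/mol; and a ranking is possible at B3LYP-D3(BJ)/def2-SVP (the phenyl member lower) but not at B3LYP-D3(BJ)/def2-TZVP.

How often such an estimate holds was counted on some computed cases of the class; for further cases it may hold less often.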